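`C[Si](C)(C)O/[CH:9]=[CH:4]/[CH2:2][SiH3:8]>>C[Si](C)(C)O[C@H:9]([CH:4]=[CH2:2])[SiH3:8]`

`FC(F)(F)c1ccc(/[CH:9]=[CH:4]/[CH2:2][SiH3:8])cc1>>FC(F)(F)c1ccc([C@@H:9]([CH:4]=[CH2:2])[SiH3:8])cc1`

Read from left to right, both reactions drawn here are of one class: each is a 1,3-silyl shift of an allylsilane.

One group separates the two structures: the group on C9, a trimethylsiloxy group in the trimethylsiloxy member and a 4-(trifluoromethyl)phenyl group in the 4-(trifluoromethyl)phenyl member. In the trimethylsiloxy member, C9 is joined to an oxygen that carries a trimethylsilyl group. In the 4-(trifluoromethyl)phenyl member, C9 is joined directly to a benzene ring, with the trifluoromethyl group para to C9 on that ring. Apart from this, the two starting molecules are built alike. Each has a three-carbon chain of C2, C4 and C9, a trans double bond between C4 and C9, and a silyl group, Si8 with three hydrogens, on the methylene carbon C2.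

The drawn changes are the same in both reactions. The Si8-C2 bond breaks and a new Si8-C9 bond forms. C4-C9 drops to a single bond, and C2-C4 rises to a double bond. The changed group therefore sits directly on an atom that gains a bond. Each product has a terminal double bond between C4 and C2, and C9 carries four different groups: hydrogen, the silyl group, the C4-C2 vinyl unit and the changed group.

A barrier means, for both members, the height above the reactant at its lowest located minimum; the geometries come from B3LYP-D3(BJ)/def2-SVP for both kinds of energy, the harmonic frequencies from the same level; which barrier is the lower is said only for gaps over 1.0 kcal/mol; the level B3LYP-D3(BJ)/def2-SVP and the gas phase apply to every barrier here; for the free energies every molecule counts as an ideal gas at 1 atm and 298.15 K.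

In electronic energy, the trimethylsiloxy member has a barrier of 55.5 kcal/mol and the 4-(trifluoromethyl)phenyl member one of 47.5 kcal/mol, a gap of 8.0 kcal/mol with the 4-(trifluoromethyl)phenyl member as the lower.

For the trimethylsiloxy member the barrier in free energy is 55.9 kcal/mol, for the 4-(trifluoromethyl)phenyl member it is 48.1 kcal/mol; between the two lies a gap of 7.8 kcal/mol, the 4-(trifluoromethyl)phenyl member being the lower.

Between electronic energy and free energy the two barriers move by +0.4 kcal/mol (the trimethylsiloxy member) and +0.6 kcal/mol (the 4-(trifluoromethyl)phenyl member); with its sign, as the 4-(trifluoromethyl)phenyl member's barrier less the trimethylsiloxy member's, the gap reads -8.0 kcal/mol and then -7.8 kcal/mol: a move of 0.2 kcal/mol.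

Over 257 counted pairs, made of 198 reactions of this class, the median size of a barrier's move is 0.4 kcal/mol, that of a gap's move 0.3 kcal/mol; 0.6 kcal/mol or less is the move of eight gaps in ten; taken over the 166 pairs whose gap is called in electronic energy: the same order in free energy in 153, the other order in none, too close to call in 13; this pair is one of those counted.

As for a further pair of this class, the gap in free energy is usually found within 0.6 kcal/mol of the gap in electronic energy; the barriers themselves move somewhat further: 0.4 kcal/mol in the median against 0.3 kcal/mol, less than twice as far; these numbers leave aside how near the harmonic treatment comes to the truth.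

Here the gap moves by 0.2 kcal/mol, which is within the allowance of 0.6 kcal/mol; the pair's order holds: the 4-(trifluoromethyl)phenyl member has the lower barrier in electronic energy and in free energy.

How often such an estimate holds was counted on some computed cases of the class; for further cases it may hold less often.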